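`CC[C:2]#[N+:8][O-:5].O=C1CC[CH:6]=[C:9]1Br>>CC[C:2]1=[N:8][O:5][C@H:6]2CCC(=O)[C@@:9]12Br`

`CC[C:2]#[N+:8][O-:5].C[C:9]1=[CH:6]CCC1=O>>CC[C:2]1=[N:8][O:5][C@H:6]2CCC(=O)[C@@:9]12C`

Read from left to right, both reactions drawn here are of one class: each is a 1,3-dipolar cycloaddition of a nitrile oxide to an alkene.

One change between the two drawings: the bromo member has a bromine atom on C9, the methyl member a methyl group there. Everything else is common to both. The nitrile oxide in each is propionitrile oxide: C2 carries an ethyl group and is triple-bonded to N8, N8 has the formal plus charge, O5 the formal minus charge. The alkene partner in each is a five-membered ring ketone with its ring double bond between C9 and C6. C9 is the alkene end joined to the carbonyl carbon; C6 is the end that carries a hydrogen and joins a ring methylene.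

In both members two new bonds form, C2-C9 and O5-C6, and nothing breaks as drawn. C9-C6 drops to a single bond. C2-N8 is drawn triple in the reactant and double in the product. The changed group sits right on an atom that gains a bond: C9 ends up bonded to C2, C6, the carbonyl carbon and that group. Each product is a bicycle: a five-membered isoxazoline ring of C2, N8, O5, C6 and C9, fused to the cyclopentanone along C9-C6, with the ethyl group on C2.

A gap is called only where it is larger than 1.0 kcal/mol; either member's barrier starts from the separated molecules; electronic energy and the gas phase apply to every barrier here; no structure is optimised anew for either level: the geometries are those of B3LYP-D3(BJ)/def2-SVP.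

For the bromo member the barrier at B3LYP-D3(BJ)/def2-SVP is 4.9 kcal/mol, for the methyl member it is 6.7 kcal/mol; the gap is 1.8 kcal/mol, and the lower barrier is the bromo member's.

The bromo member comes to a barrier of 8.9 kcal/mol at B3LYP-D3(BJ)/def2-TZVP, the methyl member to one of 10.4 kcal/mol; the bromo member's is the lower by 1.5 kcal/mol.

The bromo member's barrier moves by +4.0 kcal/mol from B3LYP-D3(BJ)/def2-SVP to B3LYP-D3(BJ)/def2-TZVP, the methyl member's by +3.7 kcal/mol; the gap between the two, counted as the methyl member's barrier less the bromo member's, changes from +1.8 kcal/mol to +1.5 kcal/mol, by 0.3 kcal/mol.

For the 781 pairs counted in this class, which 884 reactions make up, the same change of level moves a barrier by 2.8 kcal/mol in the median and a pair's gap by 0.3 kcal/mol, sizes without sign; eight of ten gaps move by 0.7 kcal/mol or less; the order that is called at B3LYP-D3(BJ)/def2-SVP, in 445 pairs, stands at B3LYP-D3(BJ)/def2-TZVP in 378, is turned round in none and is too close to call in 67; this pair is among those counted.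

When a further pair of the class is taken up, take the gap at B3LYP-D3(BJ)/def2-SVP as the estimate of the gap at B3LYP-D3(BJ)/def2-TZVP, usually to within 0.7 kcal/mol; a single barrier is another matter: its median move, 2.8 kcal/mol, is at least twice the gap's, 0.3 kcal/mol; these numbers are on the change of level alone, not on how true either level is.

This pair's own move of the gap, 0.3 kcal/mol, lies within the 0.7 kcal/mol that covers eight cases of ten; the bromo member has the lower barrier at B3LYP-D3(BJ)/def2-SVP and at B3LYP-D3(BJ)/def2-TZVP alike: the order holds.

How often such an estimate holds was counted on some computed cases of the class; for further cases it may hold less often.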